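Student: When somebody quotes the barrier for hydroxide displacing bromide from bromoethane, which number do they mean?

Start with the structures as drawn. In `C[CH2:1][Br:9]` the reacting carbon C1 carries two hydrogens, one methyl group and the bromine Br9. The other partner, `[OH-:6]`, is a single oxygen, O6, with one hydrogen and the negative charge. On the product side stand `C[CH2:1][OH:6]` and `[Br-:9]`. Two bonds change: O6-C1 forms, and C1-Br9 breaks, with the charge ending on the bromine.

From these structures one would expect an open carbon that the oxygen could reach easily. The forecaster reasoned that the continuum would stabilise the compact anion better than a saddle point with its charge spread over oxygen and bromine, and it reasoned that this difference should push the barrier up. For the reaction energy, the forecaster argued that a weak bond to bromine would be traded for a strong bond to oxygen. It thought that moving the charge onto a diffuse bromide should give back a part of that, so it expected a clear release of energy.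

Now an energy is needed, and with it a convention: what follows is electronic energy at ωB97M-V/def2-TZVP on geometries from B3LYP-D3(BJ)/ma-def2-SVP (with p functions on hydrogen) in a conductor-like polarizable continuum model of acetonitrile wherever nothing else is named, with each barrier counted from the separated molecules; the geometries were optimised in that medium too. Under that convention the calculation gives a barrier in electronic energy above the separated molecules at ωB97M-V/def2-TZVP//B3LYP-D3(BJ)/ma-def2-SVP (with p functions on hydrogen) in a conductor-like polarizable continuum model of acetonitrile that comes to 5.5 kcal/mol. On the height of this step: the blind forecast of 17.0 kcal/mol for the barrier in electronic energy above the separated molecules at ωB97M-V/def2-TZVP//B3LYP-D3(BJ)/ma-def2-SVP (with p functions on hydrogen) in a conductor-like polarizable continuum model of acetonitrile was 11.5 kcal/mol too high. For the two sides of the equation the calculation gives a reaction energy of -54.3 kcal/mol in electronic energy between the separate, relaxed molecules of the two sides at ωB97M-V/def2-TZVP//B3LYP-D3(BJ)/ma-def2-SVP (with p functions on hydrogen) in a conductor-like polarizable continuum model of acetonitrile. On that energy: the blind forecast of -30.0 kcal/mol for the reaction energy in electronic energy between the separate, relaxed molecules of the two sides at ωB97M-V/def2-TZVP//B3LYP-D3(BJ)/ma-def2-SVP (with p functions on hydrogen) in a conductor-like polarizable continuum model of acetonitrile was 24.3 kcal/mol too high.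

The same saddle point can carry other numbers, all of them correct. One question is where the count starts. The two partners form a complex on the way in, and from there the calculation gives a barrier in electronic energy above the complex of the two partners at ωB97M-V/def2-TZVP//B3LYP-D3(BJ)/ma-def2-SVP (with p functions on hydrogen) in a conductor-like polarizable continuum model of acetonitrile that comes to 8.1 kcal/mol.

The other question is which method evaluates the energy on the fixed geometries. Here the calculation shows that, keeping the structures of the saddle point and of the minima on both sides as B3LYP-D3(BJ)/ma-def2-SVP (with p functions on hydrogen) gave them, the barrier in electronic energy above the separated molecules in a conductor-like polarizable continuum model of acetonitrile is 7.2 kcal/mol at B3LYP-D3(BJ)/ma-def2-SVP (with p functions on hydrogen), 2.2 kcal/mol at B3LYP-D3(BJ)/def2-TZVP, 4.3 kcal/mol at PBE0-D3(BJ)/def2-TZVP, 7.2 kcal/mol at ωB97X-D/def2-TZVP and 5.5 kcal/mol at ωB97M-V/def2-TZVP.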